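`COC(OC)[C@@H:5]([C:6](C)=[O:7])[SiH:2](C)C`

Si2-O7 forms and Si2-C5 breaks in the reaction `COC(OC)[C@@H:5]([C:6](C)=[O:7])[SiH:2](C)C>>COC(OC)/[CH:5]=[C:6](\C)[O:7][SiH:2](C)C`. The step drawn here, read from left to right, is a 1,3-shift of a silyl group from carbon to oxygen. The reactant is a methyl ketone: C6 carries a methyl group and a double bond to O7, and its remaining bond goes to C5. C5 is a stereocentre with four different substituents, namely C6, Si2, one hydrogen and a dimethoxymethyl group, and the drawing fixes its configuration. The dimethoxymethyl group consists of an acetal carbon bearing two methoxy groups and one hydrogen, and none of its bonds stands among those that change. Si2 is bonded to C5, to two methyl groups and to one hydrogen, and it keeps the two methyl groups and the hydrogen in the product. O7 is the carbonyl oxygen and has no bond to silicon in the reactant. The atom that gives up the silicon, C5, and the atom that takes it up, O7, are both bonded to C6, so C5, C6 and O7 form the three-atom chain across which the group is moved. Both molecules are open-chain and neutral as drawn. The product is a silyl enol ether. Si2-O7 is its new bond, C5-C6 rises to a double bond and C6-O7 drops to a single bond. C5 now bears C6, its hydrogen and the dimethoxymethyl group, and is no longer a stereocentre, while O7 bears C6 and Si2. The new double bond is drawn with the dimethoxymethyl group on C5 and the methyl group on C6 on the same side. Gas phase, electronic energies, barriers from the reactant at its lowest located minimum; the geometries come from B3LYP-D3(BJ)/def2-SVP. This step's barrier reads 32.5 kcal/mol at B3LYP/def2-SVP and 33.3 kcal/mol at B3LYP-D3(BJ)/def2-SVP, a move by +0.8 kcal/mol. For that change the class's median is +1.0 kcal/mol over 118 steps computed alike; eight of ten lie between -0.1 kcal/mol and +1.7 kcal/mol; this step lies inside that span. A next step of this class computed alike: its barrier at B3LYP/def2-SVP plus the class's median, give or take 1.1 kcal/mol, is what to expect at B3LYP-D3(BJ)/def2-SVP: it held in eight of ten or more of these steps. On this step itself 32.5 kcal/mol with the median added gives 33.5 kcal/mol, 0.2 kcal/mol from the 33.3 kcal/mol at B3LYP-D3(BJ)/def2-SVP: within that allowance; without the median added the miss is 0.8 kcal/mol; this step is itself among the 118 steps counted.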